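How far apart do a chair and a boat transition state lie for the rearrangement of `[CH2:1]=[CH:2][O:5][CH2:6]/[CH:9]=[CH:7]\c1cccc(Cl)c1`? The structure holds a chain of six atoms that can close on itself. C1 is the terminal methylene carbon of a vinyl group, and its neighbour C2 is bonded to the ether oxygen O5. On the other side of O5 stands the methylene carbon C6. C6 is joined to C9, and C9 is doubly bonded to C7. C7 carries a hydrogen and the meta-chlorophenyl ring. The labelled form of the starting material is `Clc1cccc(/[CH:7]=[CH:9]\[CH2:6][O:5][CH:2]=[CH2:1])c1`, with C1 and C7 at the two ends of the chain.

Both paths carry out one and the same change of bonds: `Clc1cccc(/[CH:7]=[CH:9]\[CH2:6][O:5][CH:2]=[CH2:1])c1>>Clc1cccc([C@@H:7]([CH2:1][CH:2]=[O:5])[CH:9]=[CH2:6])c1`. C1-C7 forms as a new bond and O5-C6 breaks. C2-O5 rises to a double bond, which gives the aldehyde group, and C6-C9 rises to a double bond, which gives a terminal vinyl group. C1-C2 drops to a single bond, and C9-C7 drops to a single bond. One bond forms, one breaks and four change their order. C7 then carries the aryl ring, the vinyl group made of C9 and C6, and the C1 methylene, which leads on to the aldehyde carbon C2.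

The fork lies in the shape of the transition state. The reacting atoms C1, C2, O5, C6, C9 and C7 form a ring of six atoms, and this ring gives the two paths their names: one goes through a boat, the other through a chair. The boat path leads to `[CH2:6]=[CH:9][C@@H:7]([CH2:1][CH:2]=[O:5])c1cccc(Cl)c1` and the chair path to `[CH2:6]=[CH:9][C@H:7]([CH2:1][CH:2]=[O:5])c1cccc(Cl)c1`. These two products have the same connectivity and are mirror images, but the configuration drawn at C7 is arbitrary, since each path gives both enantiomers.

Three questions stay open. How high is each barrier? What reaction energy does each path have? How far have C1-C7 and O5-C6 each come at the two transition states?

Both paths start from one structure, and for the energies that follow, the level is ωB97M-V/def2-TZVP//B3LYP-D3(BJ)/def2-SVP in the gas phase and the energies are given in electronic energy, unless something else is named; a barrier is counted from the reactant at its lowest located minimum. How high, then, does each ring shape stand? From the chair path to the boat path the barrier in electronic energy above the reactant at its lowest located minimum at ωB97M-V/def2-TZVP//B3LYP-D3(BJ)/def2-SVP in the gas phase goes up by 4.8 kcal/mol, from 36.0 kcal/mol to 40.8 kcal/mol. The chair path is favoured over the boat path, of the paths computed.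

The products come next. Both paths end at the same connectivity, and for their energies, the reaction energy in electronic energy between the separate, relaxed molecules of the two sides at ωB97M-V/def2-TZVP//B3LYP-D3(BJ)/def2-SVP in the gas phase on the chair path, -15.8 kcal/mol, and that on the boat path, -15.8 kcal/mol, are about the same.

Attention then turns to the bonds at the two saddle points. Progress here is told in bond orders, and the bond orders are of Wiberg's kind, in the IAO basis, at B3LYP-D3(BJ)/def2-SVP. The progress of a bond is the share of its change in bond order made at the transition state. How do the two ring shapes compare in that progress? The two paths are about the same in the mean share of their change in bond order that the two forming and breaking bonds have made, the share of its change in bond order that C1-C7 has made and the share of its change in bond order that O5-C6 has made, all at the transition state. Where does the balance between the forming and the breaking bond stand on each path? The synchronicity at the boat transition state, 0.60, is smaller than that at the chair transition state, 0.67. Which has come further, C1-C7 or O5-C6? O5-C6 is further along than C1-C7 at the boat transition state, and at the chair transition state, C1-C7 is less advanced than O5-C6. And where does each saddle point stand between reactant and product? The transition state is central in both paths.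

For the same two saddle points, the barrier in electronic energy above the reactant at its lowest located minimum at B3LYP-D3(BJ)/def2-SVP in the gas phase on the boat path, 34.0 kcal/mol, is higher than that on the chair path, 30.6 kcal/mol.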